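In `O=[C:2]=[CH:4]Br` a bromine and a hydrogen sit on C4, which is doubly bonded to C2, and C2 also carries a doubly bonded oxygen. In `[O:6]=[CH:3]C1CC1` a cyclopropyl group and a hydrogen sit on C3, the carbon doubly bonded to O6. Two bonds form, C4-C3 and C2-O6, while C4-C2 and C3-O6 each drop to a single bond. The product `O=C1O[C@H](C2CC2)[C@@H]1Br` is drawn with a four-membered ring of three carbons and one oxygen.

The forecaster reasoned that this would be one concerted cycloaddition, with O6 attacking C2 and the C4-C3 bond closing afterwards. It thought the bromine would make C2 easier to attack and that the cyclopropyl group would ease the second closure. The forecaster judged that neither group would add serious cost. It expected a price for breaking two pi systems and building a four-membered ring with no catalyst. For the whole step, the forecaster reasoned that trading two pi bonds for two sigma bonds would release energy, and it expected the new ring to take some of that back.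

Which number counts as the barrier depends on what is counted. Throughout, barriers are counted from the separated molecules; unless something else is named they are given in electronic energy, in the gas phase, at ωB97M-V/def2-TZVP//B3LYP-D3(BJ)/def2-SVP. The calculation finds a barrier of 20.3 kcal/mol in electronic energy above the separated molecules at ωB97M-V/def2-TZVP//B3LYP-D3(BJ)/def2-SVP in the gas phase. The blind forecast of 29.0 kcal/mol for the barrier in electronic energy above the separated molecules at ωB97M-V/def2-TZVP//B3LYP-D3(BJ)/def2-SVP in the gas phase came out 8.7 kcal/mol too high. Between the two sides of the step lies a -34.0 kcal/mol reaction energy in electronic energy between the separate, relaxed molecules of the two sides at ωB97M-V/def2-TZVP//B3LYP-D3(BJ)/def2-SVP in the gas phase. The blind forecast of -33.0 kcal/mol for the reaction energy in electronic energy between the separate, relaxed molecules of the two sides at ωB97M-V/def2-TZVP//B3LYP-D3(BJ)/def2-SVP in the gas phase came out 1.0 kcal/mol too high, which counts as a hit.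

The same saddle point can be quoted in other kinds of energy. Zero-point energy comes in with a barrier of 21.6 kcal/mol in electronic energy with zero-point energy above the separated molecules at ωB97M-V/def2-TZVP//B3LYP-D3(BJ)/def2-SVP in the gas phase. Enthalpy comes next, with a barrier of 20.9 kcal/mol in enthalpy above the separated molecules at ωB97M-V/def2-TZVP//B3LYP-D3(BJ)/def2-SVP in the gas phase. Free energy then stands at a barrier of 34.0 kcal/mol in free energy (harmonic, 1 atm) above the separated molecules at ωB97M-V/def2-TZVP//B3LYP-D3(BJ)/def2-SVP in the gas phase.

The treatment of low modes after Grimme places each vibration's entropy between that of a harmonic oscillator and that of a free rotor, the softer vibrations lying closer to the rotor, while zero-point energy and enthalpy stay harmonic. With that treatment the saddle point stands at a barrier of 34.6 kcal/mol in free energy (low modes after Grimme, 1 atm) above the separated molecules at ωB97M-V/def2-TZVP//B3LYP-D3(BJ)/def2-SVP in the gas phase. The standard state comes last, and the harmonic treatment yields a barrier of 32.1 kcal/mol in free energy (harmonic, 1 M) above the separated molecules at ωB97M-V/def2-TZVP//B3LYP-D3(BJ)/def2-SVP in the gas phase. The treatment after Grimme yields a barrier of 32.8 kcal/mol in free energy (low modes after Grimme, 1 M) above the separated molecules at ωB97M-V/def2-TZVP//B3LYP-D3(BJ)/def2-SVP in the gas phase.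

The geometries can also stay fixed while the level of theory changes. With the saddle point and the minima on both sides kept as optimised at B3LYP-D3(BJ)/def2-SVP, the barrier in electronic energy above the separated molecules in the gas phase comes to 16.0 kcal/mol at B3LYP-D3(BJ)/def2-SVP, 18.3 kcal/mol at M06-2X/6-31G(d), 21.0 kcal/mol at M06-2X/def2-TZVP, 13.8 kcal/mol at PBE0-D3(BJ)/def2-SVP and 20.3 kcal/mol at ωB97M-V/def2-TZVP. Set against the level of the geometry, in electronic energy in the gas phase, the change from B3LYP-D3(BJ)/def2-SVP to M06-2X/6-31G(d)//B3LYP-D3(BJ)/def2-SVP raises the barrier, counted from the separated molecules, by 2.2 kcal/mol. Then, in electronic energy in the gas phase, the change from B3LYP-D3(BJ)/def2-SVP to M06-2X/def2-TZVP//B3LYP-D3(BJ)/def2-SVP raises the barrier, counted from the separated molecules, by 5.0 kcal/mol. Finally, in electronic energy in the gas phase, the change from B3LYP-D3(BJ)/def2-SVP to PBE0-D3(BJ)/def2-SVP//B3LYP-D3(BJ)/def2-SVP lowers the barrier, counted from the separated molecules, by 2.3 kcal/mol.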